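I begin with what the forecaster could see. It had the drawn structures, the bonds that change, the level and the medium. It had no number from any calculation.

Here is the reactant: `[H]/[N:1]=[CH:7]/C(=C)O[C:5](=C)[CH:8]=O`. Here is the product: `C=C1O[C:5](=C)[CH:7]1[NH:1][CH:8]=O`. I read the changes off the drawings. C5-C8 breaks. C8-N1 forms. C5-C7 forms. The formyl carbon C8 sits on C5 in the reactant and on N1 in the product. The new C5-C7 bond closes a ring of four atoms that holds the ether oxygen. The drawn double bond C7-N1 drops to a single bond. The four reacting atoms N1, C7, C5 and C8 make a ring of four of their own at the saddle point.

Now the forecast. The forecaster reasoned that three bonding changes would have to happen at once around a small ring that is only being built. It thought that breaking the carbon-carbon bond to the formyl group would carry the main cost, since nothing activates that bond. It expected some help from the ether oxygen next to C5 and from the nitrogen as a nucleophile toward the aldehyde carbon. From this the forecaster concluded that the barrier should be high. The forecaster assumed that the small ring would make the product costly, so the transition state should look like the product. It expected the new bonds to be advanced there. It also expected the nitrogen-to-carbonyl contact to be the shorter of the two new bonds, because the other one would form between two trigonal carbons.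

I commit to the geometry before anything else. The calculation gives C5-C7 at 2.04 Å and C8-N1 at 1.66 Å and C5-C8 at 1.93 Å at the transition state.

Next I ask how much bonding sits in those distances. A word on the measure: the bond orders are of Wiberg's kind, in the IAO basis and the charges are IAO charges, at B3LYP-D3(BJ)/def2-SVP on the data set's geometries. The calculation gives C5-C7 with a bond order of 0.33 at the transition state, C8-N1 with a bond order of 0.66 and C5-C8 with a bond order of 0.48. The imine bond appears as C7-N1 with a bond order of 1.34. On the two new bonds: the bond order of C5-C7 at the transition state, 0.33, is smaller than that of C8-N1, 0.66. On the formyl carbon's two bonds: C5-C8 and C8-N1 are about equally far along at the transition state. On the whole set: on average the three forming and breaking bonds stand at 44% of their change in bond order at the transition state.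

Now I need energies. The convention: barriers are counted from the reactant as the data set optimised it on its own; unless something else is named they are given in electronic energy, in the gas phase, at B3LYP-D3/TZVP. The saddle point and the energies, at B3LYP-D3/TZVP, come from the RGD1 data set, which assigned the saddle point to this reaction with a trained classifier and reports no path followed from it at a DFT level; ours, on the data set's geometries, are the bond orders and charges, at B3LYP-D3(BJ)/def2-SVP. The calculation gives a barrier of 69.7 kcal/mol in electronic energy at B3LYP-D3/TZVP in the gas phase (above the reactant as the data set optimised it on its own). Between the two sides the calculation gives a reaction energy of -8.4 kcal/mol in electronic energy at B3LYP-D3/TZVP in the gas phase (between the molecules of the two sides, each as the data set optimised it on its own). At this level the product lies below the reactant, so the forecaster's guess of a costly product does not hold. For the way back the calculation gives a 78.1 kcal/mol reverse barrier in electronic energy at B3LYP-D3/TZVP in the gas phase (above the product as the data set optimised it on its own).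

I go through the verdicts one at a time. On the carbon-carbon distance: the blind forecast of 2.15 Å for C5-C7 at the transition state is 0.11 Å longer than the calculated value and counts as a hit. On the carbon-nitrogen distance: the forecast of 1.75 Å for C8-N1 is 0.09 Å longer than the calculated value and counts as a hit. On the position of the saddle point: the blind forecast that the transition state would be late does not hold: this is a central transition state. On the height: the blind forecast of 45.0 kcal/mol for the barrier in electronic energy at B3LYP-D3/TZVP in the gas phase (above the reactant as the data set optimised it on its own) lies 24.7 kcal/mol under the calculated value.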